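The bonds to be made and broken can be read off `C[C:6]1=[CH:9][CH2:1][S:3](=O)(=O)[CH2:10][CH:2]=[C:4]1C(F)(F)F>>C/[C:6]([CH:9]=[CH2:1])=[C:4](\C(F)(F)F)[CH:2]=[CH2:10].O=[S:3]=O`: C1-S3 and C10-S3 are the two that break, and every bond to be made is a second bond between carbons already joined. As drawn, from left to right, this step is a cheletropic loss of sulfur dioxide from a 2,7-dihydrothiepine 1,1-dioxide to a hexa-1,3,5-triene whose middle double bond is cis along the chain. In the triene that forms, the chain runs cis through the middle double bond, so the two other groups on that bond, one of them a methyl group, stand cis to each other; whether the bond is labelled E or Z depends only on the priority ranks of its groups.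

The reactant is a seven-membered ring of six carbons and S3. S3 carries two doubly bonded oxygens and stands between the methylene carbons C1 and C10. C1 is joined to C9, and C10 to C2. C9 and C2 each bear one hydrogen, and they are doubly bonded to C6 and C4 respectively. C6 and C4 are joined to each other: C6 carries a methyl group and C4 a trifluoromethyl group.

With C1-S3 and C10-S3 gone, the ring is open and S3 leaves with its two oxygens as sulfur dioxide. C1-C9 rises to a double bond and C2-C10 rises to a double bond, so C1 and C10 are now methylene ends of the chain. C6-C4 rises to a double bond, between the carbons bearing the methyl and trifluoromethyl groups. C9-C6 drops to a single bond, and C4-C2 drops to a single bond.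

Both barriers are electronic energies in the gas phase, counted from the reactant at its lowest located minimum, on geometries from B3LYP-D3(BJ)/def2-SVP. This step's barrier is 37.5 kcal/mol at M06-2X/def2-TZVP and 40.3 kcal/mol at ωB97M-V/def2-TZVP: it moves by +2.8 kcal/mol. Eight of ten of the 137 steps of its class computed alike show a move between +2.5 kcal/mol and +3.0 kcal/mol, with a median of +2.7 kcal/mol: this step lies inside that span. What carries over to a next step computed alike is the barrier at M06-2X/def2-TZVP plus the class's median, with an allowance of 0.3 kcal/mol, as an estimate of the barrier at ωB97M-V/def2-TZVP: for eight of ten or more of the counted steps the allowance was enough. Before anything is added, this step's two barriers stand 2.8 kcal/mol apart; after the median is added the sum, 40.2 kcal/mol, stands 0.1 kcal/mol away, within the allowance. The 137 steps counted include this step.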